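`C=C/[CH:1]=[N+:5](/C)[CH2-:2].C[C:7]#[C:8]C(F)(F)F>>C=C[C@H:1]1[N:5](C)[CH2:2][C:7](C)=[C:8]1C(F)(F)F`

`C/[N+:5]([CH2-:2])=[CH:1]/C.C[C:7]#[C:8]C(F)(F)F>>C[N:5]1[CH2:2][C:7](C)=[C:8](C(F)(F)F)[C@@H:1]1C`

The pair shown is made of two reactions of a single class: each time, from left to right as drawn, a 1,3-dipolar cycloaddition of an azomethine ylide to an alkyne.

Both the vinyl member and the methyl member start from the same alkyne, with a methyl group on C7 and a trifluoromethyl group on C8, and both have the same three-atom chain in the other partner: C1, N5 and C2, with a methyl group on N5 and a methylene end at C2. In that chain N5 has a formal plus charge and C2 a formal minus charge. The left-hand side of each member is two separate molecules. The right-hand side is one molecule with a five-membered ring, made up of N5, C2, C7, C8 and C1. Two bonds are new in it, C1-C8 and C2-C7, and they close the ring. No pair of atoms bonded on the left-hand side is parted on the right-hand side. C1-N5 drops to a single bond, and C8-C7, a triple bond on the left-hand side, is a double bond on the right-hand side. The formal charges on N5 and C2 are gone. The one group that changes is the one on C1: a vinyl group in the vinyl member, a methyl group in the methyl member. On each side of each reaction that group sits directly on C1, an atom whose bonds change.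

Lower means more negative or less positive, and a lower member is named only where the two differ by more than 1.0 kcal/mol; one definition serves both members: right-hand side less left-hand side, taken between the separate, relaxed molecules of the two sides; the four reaction energies are electronic energies, computed for the gas phase; the structures of reactants and products were optimised once, at B3LYP-D3(BJ)/def2-SVP, and both levels use them. The reaction energies at B3LYP/def2-SVP are -72.4 kcal/mol (the vinyl member) and -79.8 kcal/mol (the methyl member), so that the methyl member lies 7.4 kcal/mol lower. For the reaction energy at B3LYP-D3(BJ)/def2-SVP the calculation returns -81.1 kcal/mol for the vinyl member and -88.0 kcal/mol for the methyl member: the methyl member is lower in reaction energy by 6.9 kcal/mol. Run the methyl member's reaction forwards and the vinyl member's backwards, on paper: the energy of that exchange is the methyl member's reaction energy less the vinyl member's. Putting B3LYP-D3(BJ)/def2-SVP in place of B3LYP/def2-SVP shifts the vinyl member's reaction energy by -8.7 kcal/mol and the methyl member's by -8.2 kcal/mol; that takes the difference from -7.4 kcal/mol to -6.9 kcal/mol: a change of 0.5 kcal/mol. In this class, where 876 pairs of 582 reactions are counted, one reaction energy shifts by 7.5 kcal/mol and a pair's difference by 0.6 kcal/mol (median sizes); in eight pairs out of ten the difference changes by 1.2 kcal/mol at most; ranking is possible at B3LYP/def2-SVP for 784 pairs: at B3LYP-D3(BJ)/def2-SVP the ranking comes out the same in 755, opposite in none, too close to call in 29; this pair is one of the pairs counted for the class. On a further pair from this class, take the difference at B3LYP-D3(BJ)/def2-SVP to be its value at B3LYP/def2-SVP: within 1.2 kcal/mol of that value eight times out of ten; the ranking is kept in 755 of 784 ranked pairs; single reaction energies are shifted at least twice as much, 7.5 kcal/mol against 0.6 kcal/mol in the median; the counts compare one setting with the other and give no verdict on either level. Held against that rule, this pair's difference changes by 0.5 kcal/mol, within the rule's 1.2 kcal/mol; and the methyl member keeps the lower reaction energy from B3LYP/def2-SVP to B3LYP-D3(BJ)/def2-SVP.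

How often such an estimate holds was counted on some computed cases of the class; for further cases it may hold less often.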